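`N[NH:7][CH2:4][NH:9][CH:8]=O`

The question: which bonds change when this one molecule comes apart into two, and what correction and margin belong to its barrier? The bonds change in a ring of four atoms at the saddle point, C4, N7, C8 and N9, of the reaction `N[NH:7][CH2:4][NH:9][CH:8]=O>>[NH:9]=[CH2:4].N[NH:7][CH:8]=O`. In this step, as in every member of its class, a carbon-nitrogen bond forms, two carbon-nitrogen bonds break and a carbon-nitrogen single bond becomes a double bond; the members are steps that start from one molecule, all from a public data set and recomputed here. Of a structure only the changing bonds, and which of them have an atom in common, decide on membership; 10 non-hydrogen atoms is the largest member's size.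

The reactant `N[NH:7][CH2:4][NH:9][CH:8]=O` is an open chain with no formal charge, and its six non-hydrogen atoms are three nitrogens, two carbons and one oxygen. Its methylene carbon C4 stands between two nitrogens: N7, which bears one hydrogen and a terminal amino group, and N9, which bears one hydrogen and the formyl group. The formyl carbon C8 bears one hydrogen and a double-bonded oxygen. C8 is the atom that changes partner: C8-N9 breaks and the new bond N7-C8 forms. C4-N7 breaks, and C4-N9 rises to a double bond. Two molecules result: methanimine `[NH:9]=[CH2:4]`, in which C4 bears two hydrogens and a double bond to N9, and `N[NH:7][CH:8]=O`, in which N7 now bears the formyl group beside its amino group.

In this class one molecule passes through the saddle point; its barriers here are measured from the minimum at the reactant end of the path, at B3LYP-D3(BJ)/def2-SVP, on that level's own geometries and harmonic frequencies, the gas ideal at 1 atm, 298.15 K. A Gibbs free energy of activation adds to the electronic barrier the changes in zero-point energy, thermal enthalpy and, times minus the temperature, entropy. This step's barrier goes from 65.3 kcal/mol in electronic energy to 63.8 kcal/mol in free energy: by -1.5 kcal/mol. In the 156 steps counted for this class the median correction is -1.9 kcal/mol, four in five from -3.6 kcal/mol to -0.6 kcal/mol; this step's correction lies inside that range. The rule to carry over: electronic barrier less 1.9 kcal/mol gives the barrier in free energy, within 1.7 kcal/mol for at least four in five counted steps. Checked on this step itself: 63.4 kcal/mol from the rule, 63.8 kcal/mol from the calculation, a distance of 0.4 kcal/mol, inside the margin.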